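The alkyne `[CH:6]#[C:9]C(C)(C)OC` has an internal carbon, C9, that is attached to a quaternary carbon bearing a methoxy group and two methyl groups, while its terminal carbon, C6, bears one hydrogen. In the borane `[BH:2]1OCCO1`, the boron atom B2 bears the hydrogen H2 and two oxygen atoms, and these oxygens are linked by two methylene carbons to complete a five-membered ring. The reaction as drawn is `COC(C)(C)[C:9]#[CH:6].C1CO[BH:2]O1>>COC(C)(C)[C:9](=[CH2:6])[B:2]1OCCO1`. The step drawn here, read from left to right, is a hydroboration of an alkyne by a free monomeric borane, boron and hydrogen adding to one side over four centres. The B2-H2 bond breaks, the C9-B2 bond forms at the internal alkyne carbon, and the C6-H2 bond forms at the terminal alkyne carbon. The C9-C6 triple bond drops to a double bond. In the product `[CH2:6]=[C:9]([B:2]1OCCO1)C(C)(C)OC`, B2 bears C9 and its two ring oxygens, C9 bears the boron ring beside the carbon with the methoxy group, and C6 is a methylene end bearing the former H2 and its original hydrogen. On geometries from B3LYP-D3(BJ)/def2-SVP throughout: electronic energies in the gas phase, with barriers from the separated molecules. Between B3LYP-D3(BJ)/def2-SVP and ωB97M-V/def2-TZVP this step's barrier moves by +3.2 kcal/mol: from 28.8 kcal/mol to 32.0 kcal/mol. In its class 126 steps are computed alike, median move +2.0 kcal/mol; between +1.1 kcal/mol and +3.4 kcal/mol fall eight of ten moves: this step lies inside that span. For a next step of this class computed alike, add the class's median to its barrier at B3LYP-D3(BJ)/def2-SVP and allow 1.4 kcal/mol either way for the barrier at ωB97M-V/def2-TZVP: the sum lay that near in eight of ten or more of the steps counted. By themselves this step's two barriers differ by 3.2 kcal/mol; the sum comes to 30.8 kcal/mol with the median, 1.2 kcal/mol away: within the allowance. None of the 126 steps counted is this step.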